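Two bonds have to be made when `CC[N-:2]/[N+:9](C)=[N:3]/C` meets `Cl[C:6]#[CH:4]`: one from N2, the nitrogen that carries the ethyl group and the formal minus charge, and one from N3, the nitrogen that carries a methyl group and the double bond to N9. What has to be broken? Look at the drawing and you find no bond marked to go outright. The rest of the chain has to give way all the same. N9 stands between N2 and N3, with a methyl group of its own and the formal plus charge. N3-N9 drops to a single bond. C4-C6 drops from a triple to a double bond. The formal charges are gone from the drawn product, and the ring that results has five atoms: N2, N9, N3, C4 and C6.

Where is the fork? Look at the two carbons. C6 carries the chlorine and C4 carries the hydrogen, and the two nitrogen ends are different as well, with ethyl on one and methyl on the other. That leaves two ways to pair them. Path 1 joins N3 to C4 and N2 to C6: `CC[N-:2]/[N+:9](C)=[N:3]/C.Cl[C:6]#[CH:4]>>CC[N:2]1[N:9](C)[N:3](C)[CH:4]=[C:6]1Cl`. Its product has the chlorine on the ring carbon bonded to the ethyl nitrogen. Path 2 joins N3 to C6 and N2 to C4: `CC[N-:2]/[N+:9](C)=[N:3]/C.Cl[C:6]#[CH:4]>>CC[N:2]1[N:9](C)[N:3](C)[C:6](Cl)=[CH:4]1`. Its product has the chlorine on the ring carbon bonded to N3. Compare `CCN1C(Cl)=CN(C)N1C` with `CCN1C=C(Cl)N(C)N1C` and you see two isomers with one ring skeleton.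

You now have three open questions. How far have the two new bonds come at each transition state? How high is each barrier? And what tells the two transition states apart?

Take the saddle points in turn. In each path the reacting atoms form a ring of five atoms at the transition state. You need one definition at this point: by bond order is meant the Wiberg bond order in the IAO basis, by charge the IAO charge, at B3LYP-D3(BJ)/def2-SVP. Does one of the two new bonds of path 1 run ahead of the other? N3-C4 and N2-C6 are about equally far along at the transition state of path 1. And in path 2? N2-C4 and N3-C6 are about equally far along at the transition state of path 2. Where do these saddle points stand on the way from the starting molecules to the ring? The transition state is early in both paths.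

Now to the energies: what follows is electronic energy at ωB97M-V/def2-TZVP on geometries from B3LYP-D3(BJ)/def2-SVP in the gas phase wherever nothing else is named, with each barrier counted from the separated molecules. Put the two paths side by side, and the barrier in electronic energy above the separated molecules at ωB97M-V/def2-TZVP//B3LYP-D3(BJ)/def2-SVP in the gas phase on path 1, 17.2 kcal/mol, and that on path 2, 16.6 kcal/mol, are about the same. How wide is the gap? The barrier in electronic energy above the separated molecules at ωB97M-V/def2-TZVP//B3LYP-D3(BJ)/def2-SVP in the gas phase of path 2 and that of path 1 lie 0.6 kcal/mol apart, which counts as about the same. Can you name a path, then? Path 2 and path 1 lie too close to name a winner. And what of the two products, measured from the starting molecules? The reaction energy in electronic energy between the separate, relaxed molecules of the two sides at ωB97M-V/def2-TZVP//B3LYP-D3(BJ)/def2-SVP in the gas phase on path 1, -60.3 kcal/mol, and that on path 2, -60.2 kcal/mol, are about the same.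

What tells the two transition states apart? Begin with the overall measures: the two paths are about the same in the mean share of their change in bond order that the two forming bonds have made, the charge on N3, the charge on N2 and the synchronicity, all at the transition state. Turn next to the two carbons, the atoms that change partners from one path to the other. In path 1, C4 is bonding to N3 and C6 to N2; in path 2 those partners are exchanged. The calculation shows C4 with a charge of -0.24 e at the transition state of path 1, beside C6 with a charge of -0.13 e. For the other pairing it shows C4 with a charge of -0.25 e at the transition state of path 2, beside C6 with a charge of -0.12 e.

One more look at the barriers, now with the method that supplied the geometries: the barrier in electronic energy above the separated molecules at B3LYP-D3(BJ)/def2-SVP in the gas phase on path 1, 13.0 kcal/mol, and that on path 2, 12.1 kcal/mol, are about the same.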